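`[CoH:1]<-1(<-[P:3](C)(C)C)(<-[C-:5]#[O+])(<-[CH:2](=[CH2:6]1)[C@](C)(O)CC[C@@H]1C(CC[C@@H]([C@]1(CC[C@@H]1OC1(C)C)C)Br)=C)<-[C-]#[O+]`

A: Both sides of this step carry the same organic frame: the six-membered ring with its bromine and its ring methylidene, the dimethyl epoxide at the end of the chain on that ring, and the tertiary alcohol on the carbon beside C2.

B: The action lies at the other end of that frame, at cobalt. Here is the step, start to end. `[CoH:1]<-1(<-[P:3](C)(C)C)(<-[C-:5]#[O+])(<-[CH:2](=[CH2:6]1)[C@](C)(O)CC[C@@H]1C(CC[C@@H]([C@]1(CC[C@@H]1OC1(C)C)C)Br)=C)<-[C-]#[O+]>>[Co:1](<-[C-]#[O+])(<-[P:3](C)(C)C)(<-[C-:5]#[O+])[C@H:2]([C@](C)(O)CC[C@@H]1C(=C)CC[C@H](Br)[C@]1(CC[C@@H]1OC1(C)C)C)[CH3:6]`. Both energies and geometries were produced by a neural network potential, OrbMol v2; OrbMol v2 imitates ωB97M-V/def2-TZVPD, and a small network taught at this level on similar steps corrected both geometries and energies.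

A: How do I read the drawing at the metal? 

B: Arrows in the drawing mark ligand atoms that lend electrons to the metal, and neighbouring carbons with arrows are held side-on as one unit.

A: What sits on cobalt, then?

B: The ligands on Co1 at the start include trimethylphosphine and two carbon monoxide ligands. Co1 also carries H1 and the vinyl group C2-C6, whose inner carbon C2 is bonded to the carbon bearing the alcohol and a methyl group.

A: And what moves?

B: The step is a hydride shift from cobalt to the end carbon of a bound alkene. C2 stays bonded to Co1 on both sides, now as an alkyl carbon. C6-H1 forms while Co1-H1 and Co1-C6 turn into an agostic contact.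

A: Does the drawing tell the whole story at the end of the step?

B: The drawing leaves it out, but at the end H1 and C6 are still held by Co1, an agostic contact.

A: What spin state applies, and where does the phosphine stand?

B: The complex was treated as a singlet throughout. At the start P3 stands beside H1 on Co1, and at the end it still stands beside H1.

A: Were alternatives examined?

B: Forms with the ligands rearranged were not computed. No other reactive group of the molecule was tried.

A: Does the hydrogen leave cobalt early or late along the path?

B: At the saddle point Co1-H1 measures 1.48 Å; it is 1.47 Å in the reactant form and 1.75 Å in the product form. At the transition state C6-H1 is 1.63 Å, in the product form 1.16 Å.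

A: Does C6 let go of cobalt early?

B: Co1-C6 goes from 2.04 Å in the reactant form to 2.06 Å at the transition state and to 2.20 Å in the product form. C2-C6 stands at 1.42 Å at the transition state, against 1.40 Å in the reactant form and 1.50 Å in the product form.

A: How does the alkene sit relative to the hydride?

B: At the start the alkene lies across the line from Co1 to H1, and at the saddle point it is still partly turned. At the transition state the angle C2-Co1-H1 comes to 84°.

A: What of C2 and the carbonyl carbon C5?

B: At the transition state Co1-C2 is 2.03 Å, in the product form 1.96 Å. Co1-C5 passes from 1.82 Å through 1.78 Å at the transition state to 1.76 Å.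

A: And the energies?

B: The measure is gas-phase electronic energy, from the first minimum. The hydride crosses a 13.6 kcal/mol barrier. The barrier is that of a single starting conformer.

A: Where does the step finish?

B: The step ends 1.4 kcal/mol above its start. The product form then faces a barrier that comes to 12.2 kcal/mol for the way back. Zero-point energy is left out of the electronic energies, while a hydrogen moves in this step. This is a single step of the cycle, from a complex treated as formed. The drawing fixed which carbon ends on cobalt, and the calculation did not choose it.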